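In the reaction drawn as `C(N(C(=O)Nc1ccc(Cl)cc1)c1[c:1]c(cn1-c1ccccc1)C(C)(C)C)[CH:9]=[CH2:8]>>[CH2:8][C@@H:9]1CN(c2n(-c3ccccc3)cc(C(C)(C)C)[c:1]21)C(=O)Nc1ccc(cc1)Cl`, C1 is a ring carbon with an open valence, flanked on one side by the carbon bearing the tert-butyl group and on the other by a carbon bearing an exocyclic nitrogen. The ring nitrogen next to that carbon carries a phenyl group. The exocyclic nitrogen carries two substituents: a carbonyl group, linked on to a second nitrogen with a chlorophenyl group, and the allyl group, whose internal alkene carbon is C9 and whose terminal methylene carbon is C8. The drawing shows a closure of a five-membered ring by an aryl radical at an allyl group. The drawn structures call for one new bond, C9-C1. C8-C9 becomes a single bond, and in the product C8 is the methylene carbon with the open valence. What the drawings leave open is quantitative. How long is the forming bond at the saddle point, and how far does C8-C9 differ there from the alkene of the reactant? In the calculation, the saddle point has C9-C1 at 2.25 Å at the transition state, beside a C8-C9 separation of 1.35 Å at the saddle point. For comparison, the optimised structures on either side give a C8-C9 length of 1.32 Å at the start of the path and C8-C9 measuring 1.48 Å at the path's end. The new bond appears with C9-C1 of length 1.52 Å at the product end of the path. How high is the barrier, and where does the step finish? For the energies, the scale is gas-phase free energy (298 K, 1 atm, Grimme's treatment of low modes), from the starting minimum. Both geometries and energies come from a neural network potential named OrbMol v2. Closing the ring requires a 6.7 kcal/mol barrier. The step finishes with a reaction energy of -26.7 kcal/mol from the first minimum to the last. The path was followed from a single initial conformer. The potential mimics ωB97M-V/def2-TZVPD.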